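The forecaster pictured a four-centre exchange across the cumulated carbon-nitrogen double bond of one molecule. It reasoned that the other molecule would bring its amino nitrogen and its carbonyl carbon into a ring of four reacting atoms.

What do the drawn structures say? Partner A is `N[N:2]=[C:6]=O`, which bears N2 and C6, and partner B is `[NH2:9][C:7](=O)O`, which bears C7 and N9. The whole change reads `O=[C:7](O)[NH2:9].N[N:2]=[C:6]=O>>N[N:2]([C:6](=O)[NH2:9])[C:7](=O)O`. N9-C6 forms and C7-N2 forms, while C7-N9 breaks. No small molecule leaves, so the product `NC(=O)N(N)C(=O)O` holds all atoms of both partners.

How high would the barrier be? The forecaster thought that cutting C7-N9 would be the hard part. It reasoned that this bond should be held by donation from the lone pair of N9 into the carbonyl group, and that it would have to be severed in a four-membered arrangement with no good leaving group. The forecaster held that the hydroxyl group on C7 would give no help. It thought that the amino group on N2 would make N2 a poorer target. The forecaster judged that four-centre steps among first-row atoms should be costly, so it expected a high barrier.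

How long would the two bonds at C7 be at the saddle point? The forecaster pictured C7 held between its two nitrogen neighbours. It expected the new bond to N2 to be still long, and it expected the old bond to N9 to be stretched but short of separation.

Where on the path would the saddle point lie? The forecaster reasoned that making and breaking should both be about midway, so it expected a central transition state.

Now the geometry. The calculation gives lengths of 1.59 Å for N9-C6 and 1.94 Å for C7-N2 and 1.55 Å for C7-N9 at the transition state. For reference, it gives C7-N9 measuring 1.35 Å at the reactant end of the path, and C7-N2 measuring 1.38 Å at the product end of the path.

How far have the bonds changed? Here bond orders are Wiberg bond orders in the IAO basis and charges are IAO charges, at B3LYP-D3(BJ)/def2-SVP. By that count, the three forming and breaking bonds have made 43% of their change in bond order on average at the transition state, and the calculation gives a synchronicity of 0.83 at the transition state.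

What does the climb cost? For the energies, the level is ωB97M-V/def2-TZVP//B3LYP-D3(BJ)/def2-SVP in the gas phase and the energies are given in electronic energy, unless something else is named; a barrier is counted from the separated molecules. The calculation gives a barrier of 28.2 kcal/mol in electronic energy above the separated molecules at ωB97M-V/def2-TZVP//B3LYP-D3(BJ)/def2-SVP in the gas phase. Split into the parts of the two molecules, the 43.6 kcal/mol of electronic energy to distort partner A, the 26.7 kcal/mol of electronic energy to distort partner B and the electronic interaction energy of -44.1 kcal/mol between them add up to the barrier of 26.2 kcal/mol in electronic energy above the separated molecules at B3LYP-D3(BJ)/def2-SVP in the gas phase.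

The verdicts go item by item. On the climb, the blind forecast of 48.0 kcal/mol for the barrier in electronic energy above the separated molecules at ωB97M-V/def2-TZVP//B3LYP-D3(BJ)/def2-SVP in the gas phase came out 19.8 kcal/mol too high.

On the new bond at C7, the blind forecast of 1.98 Å for C7-N2 at the transition state came out 0.04 Å too long, which counts as a hit.

On the old bond at C7, the forecast of 1.80 Å for C7-N9 came out 0.25 Å too long.

On the place of the saddle point along the path, the blind forecast that the transition state would be central holds: the saddle point is central.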